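Which bonds change in this step, and how far does its barrier depend on the way it is computed?

Start with the groups around the reacting atoms, read straight from the drawing: `CS[C:3](=[S:1])[O:9][CH2:8][CH2:2]C=O>>CS[C:3]([SH:1])=[O:9].O=C[CH:2]=[CH2:8]`. The step drawn here, read from left to right, is a Chugaev elimination.

The reactant is a xanthate ester built on a three-carbon aldehyde chain. C3 is the thiocarbonyl carbon: it carries a double bond to S1, a methylthio group and a single bond to O9. O9 links C3 to the methylene carbon C8. C8 is bonded to C2, a second methylene carbon, which holds H2, one further hydrogen and the formyl group. The atoms S1, C3, O9, C8, C2 and H2 are therefore linked in one chain, with S1 at one end and H2 at the other.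

Now take the changes along that chain. Two bonds break, H2-C2 and C8-O9, and the molecule comes apart between O9 and C8. H2 passes to S1, where the H2-S1 bond forms. C3-S1 drops to a single bond and O9-C3 rises to a double bond, so one fragment is a dithiocarbonate half ester: C3 now bears the carbonyl oxygen O9, the methylthio group and the thiol sulfur S1. C2-C8 rises to a double bond, so the other fragment is propenal, with the formyl group still on C2 and C8 as its methylene end. At the saddle point, the reacting atoms S1, C3, O9, C8, C2 and H2 form a ring of six atoms.

Geometries from B3LYP-D3(BJ)/def2-SVP; on them electronic energies in the gas phase, barriers from the reactant at its lowest located minimum. This step's barrier reads 35.4 kcal/mol at B3LYP/def2-SVP and 35.1 kcal/mol at B3LYP-D3(BJ)/def2-SVP, a move by -0.3 kcal/mol. In its class, 105 steps computed alike, the same change comes to -0.4 kcal/mol in the median and to between -1.7 kcal/mol and +0.7 kcal/mol in eight of ten: this step lies inside that span. The class's median move, -0.4 kcal/mol, is small: what counts on a next step of this class computed alike is the allowance: the barrier at B3LYP/def2-SVP with the median added came within 1.3 kcal/mol of the barrier at B3LYP-D3(BJ)/def2-SVP in eight of ten or more of these steps. On this step itself 35.4 kcal/mol with the median added gives 35.0 kcal/mol, 0.1 kcal/mol from the 35.1 kcal/mol at B3LYP-D3(BJ)/def2-SVP: within that allowance; without the median added the miss is 0.3 kcal/mol; this step is one of the 105 steps counted.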